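`[CH:4]#[N+:1][CH2-:3].c1cc(C[C:8]#[CH:5])co1>>c1cc(C[C:8]2=[CH:5][CH:4]=[N:1][CH2:3]2)co1`

`c1ccc([C:4]#[N+:1][CH2-:3])cc1.c1cc(C[C:8]#[CH:5])co1>>c1ccc([C:4]2=[N:1][CH2:3][C:8](Cc3ccoc3)=[CH:5]2)cc1`

The two reactions drawn here belong to one class: read from left to right, each is a 1,3-dipolar cycloaddition of a nitrile ylide to an alkyne.

The single change between the two structures is the group on C4 of the ylide: the hydrogen member carries a hydrogen atom there, the phenyl member a phenyl ring bound through one of its carbons. Each ylide is a chain of three atoms, C4, N1 and C3, with a formal positive charge on the central N1 and a formal negative charge on the methylene carbon C3. C4 and N1 are joined by a triple bond. The partner in both reactions is the same terminal alkyne: C5 bears a hydrogen atom, and C8 bears a methylene group that links the triple bond to a furan ring. In both reactions C4-C5 forms and C3-C8 forms, and the triple bond C5-C8 drops to a double bond. C4 is therefore an atom that gains a bond, and the changed group stands directly on it. In the products C4 and N1 are joined by a double bond, and the formal charges are gone. Each product holds a five-membered ring with one nitrogen atom and four carbon atoms. That ring runs through N1, C3, C8, C5 and C4, with the furan-bearing methylene group on C8 and the member's own group on C4.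

One set of geometries, from the gas phase, serves both media; every barrier below is an electronic energy at B3LYP-D3(BJ)/def2-SVP; the zero of both barriers is the separated molecules; a gap is called only where it is larger than 1.0 kcal/mol. The hydrogen member's barrier stands at 7.5 kcal/mol and the phenyl member's at 6.3 kcal/mol in the gas phase, a gap of 1.2 kcal/mol with the phenyl member as the lower. In a conductor-like polarizable continuum model of toluene the calculation gives 8.6 kcal/mol for the hydrogen member and 7.1 kcal/mol for the phenyl member: the phenyl member has the lower barrier, by 1.5 kcal/mol. The change from the gas phase to the conductor-like model of toluene moves the hydrogen member's barrier by +1.1 kcal/mol and the phenyl member's by +0.8 kcal/mol; the gap between the two, counted as the phenyl member's barrier less the hydrogen member's, changes from -1.2 kcal/mol to -1.5 kcal/mol, by 0.3 kcal/mol. Taking the counted pairs of the class together, 242 pairs of 245 reactions, the median size of a barrier's move is 1.0 kcal/mol, that of a gap's move 0.2 kcal/mol; 0.5 kcal/mol or less is the move of eight gaps in ten; of the 167 pairs whose gap is called in the gas phase, the order in the conductor-like model of toluene is the same in 159, the reverse in none and too close to call in 8; this pair is among those counted. Turning to a further pair of the class, the gap in the gas phase stands for the gap in the conductor-like model of toluene, give or take 0.5 kcal/mol in eight cases of ten; a single barrier is another matter: its median move, 1.0 kcal/mol, is at least twice the gap's, 0.2 kcal/mol; how true the continuum model is lies outside these numbers. For this pair the gap's move is 0.3 kcal/mol: within the 0.5 kcal/mol that covers eight cases of ten; the phenyl member has the lower barrier in the gas phase and in the conductor-like model of toluene alike: the order holds.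

How often such an estimate holds was counted on some computed cases of the class; for further cases it may hold less often.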